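A: The forecaster thought at once of the carbon-sulfur double bond, and it judged that bond weak.

B: Weak in which molecule? Show me the step before we go on.

A: Here it is as drawn: `COc1ccc([C:7](=[CH2:5])[CH2:6][O:9][C:1](C)=[S:4])cc1>>COc1ccc([C:7]([CH2:5][S:4][C:1](C)=[O:9])=[CH2:6])cc1`.

B: What do we call it?

A: The step drawn here, read from left to right, is a concerted [3,3] rearrangement of an O-allylic thiono compound to the S-allylic thiolo compound.

B: Then walk me along the atoms.

A: The chain runs S4, C1, O9, C6, C7, C5. C1 also bears a methyl group, and C7 bears the aryl ring with its methoxy group. The two ends of the chain meet in a ring of six atoms at the transition state. S4-C5 forms and O9-C6 breaks in the same step. C1-O9 rises to a double bond and S4-C1 drops to a single bond. On the other side, C6-C7 rises to a double bond and C7-C5 drops to a single bond.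

B: What did the forecaster make of the two ends of the reaction?

A: The forecaster reasoned that a carbon-oxygen double bond is strong. It concluded that the product should lie well below the reactant.

B: And the transition state?

A: The forecaster inferred an early transition state from that driving force. It expected the breaking carbon-oxygen bond to be stretched only modestly and the forming carbon-sulfur bond to stay long. The forecaster argued that a large, polarisable sulfur could begin bonding to C5 at a considerable distance.

B: What about the cost of getting there?

A: The forecaster reasoned that the aryl group on C7 should lower it. It expected the thiocarbonyl group to stabilise the developing charge separation. From these points the forecaster inferred one figure for the barrier and one length for each of the two bonds.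

B: Start with the bond that breaks. What does O9-C6 look like in the calculation?

A: The optimised reactant has an O9-C6 distance of 1.45 Å at the reactant end of the path. The saddle point has an O9-C6 distance of 1.90 Å at the transition state. The forecast of 1.95 Å for O9-C6 is 0.05 Å longer than the calculated value and counts as a hit.

B: Now the bond that forms.

A: The path ends with an S4-C5 distance of 1.84 Å at the product end of the path, and the saddle point has an S4-C5 distance of 2.59 Å at the transition state. The forecast of 2.65 Å for S4-C5 is 0.06 Å longer than the calculated value and counts as a hit.

B: How high is the climb, and where does the step end up?

A: Barriers are counted from the minimum at the reactant end of the path; unless something else is named they are given in free energy (harmonic, 1 atm), in the gas phase, at ωB97M-V/def2-TZVP//B3LYP-D3(BJ)/def2-SVP. The transition state computed for this step is a chair. For the whole step the calculation gives a reaction energy of -15.8 kcal/mol in free energy (harmonic, 1 atm) between the minima at the two ends of the path at ωB97M-V/def2-TZVP//B3LYP-D3(BJ)/def2-SVP in the gas phase. Next comes a 31.1 kcal/mol barrier in free energy (harmonic, 1 atm) above the minimum at the reactant end of the path at ωB97M-V/def2-TZVP//B3LYP-D3(BJ)/def2-SVP in the gas phase. The blind forecast of 27.0 kcal/mol for the barrier in free energy (harmonic, 1 atm) above the minimum at the reactant end of the path at ωB97M-V/def2-TZVP//B3LYP-D3(BJ)/def2-SVP in the gas phase lies 4.1 kcal/mol under the calculated value.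

B: Back to the saddle point. How far have the bonds come there?

A: Charges are IAO charges and bond orders are Wiberg bond orders in the IAO basis, at B3LYP-D3(BJ)/def2-SVP. The structure carries O9-C6 with a bond order of 0.43 at the transition state and S4-C5 with a bond order of 0.29.

B: And the bonds inside the chain, C1-O9, S4-C1, C6-C7 and C7-C5?

A: The oxygen and sulfur side shows C1-O9 with a bond order of 1.41 and S4-C1 with a bond order of 1.44. The allyl side shows C6-C7 with a bond order of 1.31 and C7-C5 with a bond order of 1.52.

B: Do the charges on the two heteroatoms say anything?

A: O9 goes from -0.30 e on O9 at the reactant end of the path to -0.40 e on O9 at the transition state. S4 goes from -0.18 e on S4 at the reactant end of the path to -0.15 e on S4 at the transition state.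

B: Put the two main bonds on a common scale for me.

A: S4-C5 has covered 29% of the way to its product bond order. O9-C6 has covered 51% of the way to its product bond order. O9-C6 is further along than S4-C5 at the transition state. On average the two forming and breaking bonds stand at 40% of their change in bond order at the transition state, and the calculation has a synchronicity of 0.72 at the transition state.

B: So where does the transition state stand on the path?

A: The blind forecast that the transition state would be early does not hold: the transition state is central.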